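Start with the groups on and next to the reacting atoms in this reaction: `CC(=O)[CH:1]=[N+:3]=[N-:8].C[C:4]#[C:5]C(F)F>>CC(=O)[C@H:1]1[N:3]=[N:8][C:5](C(F)F)=[C:4]1C`. As drawn, from left to right, this step is a 1,3-dipolar cycloaddition of a diazo compound to an alkyne. What does the diazo compound carry? Its carbon C1 bears one hydrogen and an acetyl group, whose carbonyl carbon is bonded directly to C1. From C1 the chain runs to N3 and then to the terminal N8, with the positive formal charge on N3 and the negative one on N8. And the alkyne? You have an internal one: a methyl group sits on C4 and a difluoromethyl group on C5, with the triple bond C4-C5 between them. Which bonds change? Two bonds form: C1-C4 closes at one end of the diazo unit, and N8-C5 closes at the other. C1-N3 drops to a single bond, and C4-C5 drops to a double bond. What do you get? You get a five-membered ring of C1, N3, N8, C5 and C4 with no formal charges, and C1 is now a stereocentre, drawn with one configuration. The geometries come from B3LYP-D3(BJ)/def2-SVP; the barriers, electronic energies in the gas phase, count from the complex of the two partners. The barrier of this step: 22.6 kcal/mol at B3LYP-D3(BJ)/def2-SVP; 23.1 kcal/mol at B3LYP-D3(BJ)/def2-TZVP; the move, +0.5 kcal/mol. In its class 54 steps are computed alike, median move +0.7 kcal/mol; eight of ten moves range from 0.0 kcal/mol to +1.2 kcal/mol: this step lies inside that span. What carries over to a next step computed alike is the barrier at B3LYP-D3(BJ)/def2-SVP plus the class's median, with an allowance of 0.7 kcal/mol, as an estimate of the barrier at B3LYP-D3(BJ)/def2-TZVP: it held in eight of ten or more of these steps. If nothing is added, this step's barrier at B3LYP-D3(BJ)/def2-SVP is 0.5 kcal/mol off the one at B3LYP-D3(BJ)/def2-TZVP; once the median is added the distance is 0.2 kcal/mol (the sum: 23.3 kcal/mol): within the allowance. This step does not belong to the 54 steps counted.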